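Start with the drawn structures. In `C/[N:3]=[N+:8](\C)[N-:2]C(=O)OC` there is a chain of three nitrogens. The end nitrogen N2 carries a formal minus charge and a methoxycarbonyl group, the middle nitrogen N8 carries a formal plus charge and a methyl group, and the other end nitrogen N3 carries a methyl group. In `C/[N:3]=[N+:8](\C)[N-:2]C(=O)C(F)(F)F` the chain is the same, but N2 carries a trifluoroacetyl group. The partner in both reactions is `[CH:1]#[C:9]Cl`, with chlorine on C9 and hydrogen on C1.

The methoxycarbonyl reaction as drawn is `COC(=O)[N-:2]/[N+:8](C)=[N:3]/C.Cl[C:9]#[CH:1]>>COC(=O)[N:2]1[N:8](C)[N:3](C)[CH:1]=[C:9]1Cl`. N3-C1 forms, N2-C9 forms, and a ring of five atoms closes. N3-N8, drawn double in the chain, drops to a single bond, and the triple bond C1-C9 ends as a double bond in the product. The varied group stands directly on N2, one of the two nitrogens that takes a new bond.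

The forecaster reasoned that the trifluoroacetyl group would draw the N2 lone pair into its carbonyl more completely than the methoxycarbonyl group would. It reasoned that the filled orbital of the chain would then lie lower and donate less into the alkyne. It also expected the trifluoroacetyl member to pay a further distortion penalty when N2 bonded to C9. The methoxycarbonyl member should therefore have the lower barrier, by a clear gap.

Barriers are counted from the separated molecules; unless something else is named they are given in electronic energy, in the gas phase, at ωB97M-V/def2-TZVP//B3LYP-D3(BJ)/def2-SVP. On the order of the two members: the blind forecast that the methoxycarbonyl member would have the lower barrier holds: the barrier in electronic energy above the separated molecules at ωB97M-V/def2-TZVP//B3LYP-D3(BJ)/def2-SVP in the gas phase for the methoxycarbonyl member, 12.1 kcal/mol, is lower than that for the trifluoroacetyl member, 13.9 kcal/mol. The blind forecast of 2.5 kcal/mol for the gap by which the methoxycarbonyl member would lie below the other, both barriers taken in electronic energy above the separated molecules at ωB97M-V/def2-TZVP//B3LYP-D3(BJ)/def2-SVP in the gas phase, came out 0.7 kcal/mol too large, which counts as a hit. As a difference between the members, the barrier in electronic energy above the separated molecules at ωB97M-V/def2-TZVP//B3LYP-D3(BJ)/def2-SVP in the gas phase of the methoxycarbonyl member lies 1.8 kcal/mol below that of the trifluoroacetyl member.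

Now the transition states. By bond order is meant the Wiberg bond order in the IAO basis, by charge the IAO charge, at B3LYP-D3(BJ)/def2-SVP. The transition state is early in both members. The varied group stands on N2, the atom to look at next. There, the charge on N2 at the transition state of the methoxycarbonyl member, -0.29 e, is more negative than that at the transition state of the trifluoroacetyl member, -0.26 e. On the two new bonds, at the transition state of the methoxycarbonyl member, N3-C1 and N2-C9 are about equally far along. The two members are about the same in the mean share of their change in bond order that the two forming bonds have made, the charge on N3, the charge on C1, the charge on C9 and the synchronicity, all at the transition state.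

Where the step ends, the reaction energy in electronic energy between the separate, relaxed molecules of the two sides at ωB97M-V/def2-TZVP//B3LYP-D3(BJ)/def2-SVP in the gas phase for the methoxycarbonyl member, -64.3 kcal/mol, is lower than that for the trifluoroacetyl member, -63.2 kcal/mol.

Finally, the barrier in electronic energy above the separated molecules at B3LYP-D3(BJ)/def2-SVP in the gas phase for the trifluoroacetyl member, 8.3 kcal/mol, is higher than that for the methoxycarbonyl member, 7.1 kcal/mol.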